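`COC(=O)[N-:1]/[N+:9](C)=[N:6]/C.c1coc([C:7]#[CH:4])n1`

Begin with what sits on the reacting atoms. In the azimine, N1 at one end of the three-nitrogen chain carries the formal negative charge and a methoxycarbonyl group. The middle nitrogen, N9, carries the formal positive charge and a methyl group. N6 at the other end carries a second methyl group and is double-bonded to N9. The partner is a terminal alkyne: C7 carries an oxazole ring, joined through the ring carbon that lies between the ring oxygen and the ring nitrogen, and C4 next to it carries only a hydrogen.

The reaction as drawn is `COC(=O)[N-:1]/[N+:9](C)=[N:6]/C.c1coc([C:7]#[CH:4])n1>>COC(=O)[N:1]1[N:9](C)[N:6](C)[C:7](c2ncco2)=[CH:4]1`. As drawn, from left to right, this step is a 1,3-dipolar cycloaddition of an azimine to an alkyne.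

Reading across the drawing, N6-C7 forms and N1-C4 forms. N6-N9 drops to a single bond. C7-C4, a triple bond on the left, is a double bond on the right. The drawn product holds a new five-membered ring of three nitrogens and two carbons.

Numbers need a footing. Unless something else is named, an energy here is an electronic energy at B3LYP-D3(BJ)/def2-SVP in the gas phase, and a barrier is counted from the complex of the two partners. By bond order is meant the Wiberg bond order in the IAO basis.

The atoms to watch on the path are N6 with C7 and N1 with C4. In the calculation, 3% into the stretch of the path in which the bonds change, the electronic energy at B3LYP-D3(BJ)/def2-SVP in the gas phase stands at 6.6 kcal/mol above the complex of the two partners; N6-C7 is 2.83 Å long (bond order 0.04), N1-C4 is 2.40 Å long (0.09).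

How high is the barrier to joining these atoms? For closing N1-C4 and N6-C7, the calculation gives a barrier of 13.0 kcal/mol in electronic energy above the complex of the two partners at B3LYP-D3(BJ)/def2-SVP in the gas phase. The same closure of N1-C4 and N6-C7 comes to a barrier of 17.7 kcal/mol in electronic energy above the complex of the two partners at ωB97M-V/def2-TZVP//B3LYP-D3(BJ)/def2-SVP in the gas phase.

Where on the path does the transition state for joining N1 to C4 and N6 to C7 lie? The transition state comes at 35% of the stretch of the path in which the bonds change, and judged by how far the bond changes have come, the transition state is early.

Which of N1-C4 and N6-C7 has come further at that point? At the transition state, N6-C7 is less advanced than N1-C4.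

Do N1-C4 and N6-C7 change together or one after the other? Along the path the bonds change in one stage, and along the path N6-C7 lags behind N1-C4.

Where along the path does each of N1-C4 and N6-C7 reach its midpoint? N1-C4 is half changed at 40% of the stretch of the path in which the bonds change, and N6-C7 is half changed at 68% of that stretch.

Now back to N6 with C7 and N1 with C4. On the computed path, 97% into the stretch of the path in which the bonds change, the electronic energy at B3LYP-D3(BJ)/def2-SVP in the gas phase stands at 29.6 kcal/mol below the complex of the two partners; N6-C7 is 1.58 Å long (bond order 0.94), N1-C4 is 1.42 Å long (1.06).

At 97% of that stretch the path is not yet at its end: the energy there lies 21.2 kcal/mol above the minimum at the product end of the path. The calculation assigns the step a -50.8 kcal/mol reaction energy in electronic energy between the minima at the two ends of the path at B3LYP-D3(BJ)/def2-SVP in the gas phase.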